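At the reactant end of the path stands the open chain `CC(C)(C)[C:6]#[N+:3][CH-:4][C:7](C(F)(F)F)=[CH2:9]`. C6 carries the tert-butyl group and is drawn with a triple bond to N3. N3 bears the formal positive charge and is joined by a single bond to C4, which bears the formal negative charge and one hydrogen. C4 is joined by a single bond to C7. C7 carries the trifluoromethyl group and a double bond to the methylene end, C9. That makes a chain of five atoms, C6, N3, C4, C7 and C9, with the two formal charges on neighbouring atoms and with C6 and C9 at its two ends.

The whole step as drawn is `CC(C)(C)[C:6]#[N+:3][CH-:4][C:7](C(F)(F)F)=[CH2:9]>>CC(C)(C)[C:6]1=[N:3][CH:4]=[C:7](C(F)(F)F)[CH2:9]1`. As drawn, from left to right, this step is a 1,5-electrocyclisation of a C-vinyl nitrile ylide.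

On the right the same five atoms stand in a five-membered ring, and the formal charges are gone. C6-C9 is the one new bond, and it closes the ring. C7-C9 drops to a single bond and C4-C7 rises to a double bond. C6-N3 is drawn triple in the chain and double in the ring. Both sides hold the same atoms, and each hydrogen stays on its carbon: C4 bears one and C9 bears two. C6 keeps its tert-butyl group and C7 keeps its trifluoromethyl group.

The drawing shows the two ends of the path and leaves the way between them open. For that way, unless something else is named, an energy here is an electronic energy at B3LYP-D3(BJ)/def2-SVP in the gas phase and a barrier is counted from the minimum at the reactant end of the path. Bond orders are Wiberg bond orders in the IAO basis and charges are IAO charges. The path has a single stage.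

Where on the path does the transition state lie? 36% of the stretch of the path in which the bonds change lies before the transition state. The bond to look at there is C6-C9: once 36% of the stretch of the path in which the bonds change lies behind, the electronic energy at B3LYP-D3(BJ)/def2-SVP in the gas phase has come to 12.7 kcal/mol above the minimum at the reactant end of the path; C6-C9 measures 2.45 Å (bond order 0.32).

How high does the transition state stand above the open chain? The calculation gives a barrier that comes to 12.7 kcal/mol in electronic energy above the minimum at the reactant end of the path at B3LYP-D3(BJ)/def2-SVP in the gas phase. Beside it stands a barrier that comes to 10.1 kcal/mol in electronic energy above the minimum at the reactant end of the path at ωB97M-V/def2-TZVP//B3LYP-D3(BJ)/def2-SVP in the gas phase.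

How far has the bond change come at the transition state? Judged by how far the bond change has come at the transition state, 25% (under 40% early, over 60% late), the transition state is early; the per cent of the stretch says where it lies on the way, which is another measure.

And where along the stretch does the new bond C6-C9 reach the midpoint of its change? C6-C9 reaches half of its change at 54% of the stretch of the path in which the bonds change.

The next place to look is again the pair C6 and C9, now with the ring closing: once 96% of the stretch of the path in which the bonds change lies behind, the electronic energy at B3LYP-D3(BJ)/def2-SVP in the gas phase has come to 24.7 kcal/mol below the minimum at the reactant end of the path; C6-C9 measures 1.70 Å (bond order 0.94).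

The path goes on beyond the point at 96% of that stretch: the energy there is still 17.2 kcal/mol above the minimum at the product end of the path. The step has a reaction energy that comes to -41.9 kcal/mol in electronic energy between the minima at the two ends of the path at B3LYP-D3(BJ)/def2-SVP in the gas phase. On the same geometries the more reliable ωB97M-V/def2-TZVP gives this step a reaction energy of -50.8 kcal/mol.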